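This case begins with the frontier orbitals of the two molecules in `O=c1o[cH:7][cH:8][cH:9][c:3]1C(F)(F)F.C[C:6]#[CH:2]>>C[C:6]1=[CH:2][C@@:3]2(C(F)(F)F)C(=O)O[C@@H:7]1[CH:8]=[CH:9]2`. Partner A is `O=c1o[cH:7][cH:8][cH:9][c:3]1C(F)(F)F`, which bears C3, C7, C8 and C9, and partner B is `[CH:2]#[C:6]C`, which bears C2 and C6. The step drawn here, read from left to right, is a Diels-Alder reaction of a 2-pyrone with an alkyne. What follows is electronic energy with zero-point energy at ωB97M-V/def2-TZVP on geometries from B3LYP-D3(BJ)/def2-SVP in the gas phase wherever nothing else is named, with each barrier counted from the separated molecules. The calculation places the HOMO of partner A at -7.3 eV at B3LYP-D3(BJ)/def2-SVP and the LUMO of partner A at -2.5 eV at B3LYP-D3(BJ)/def2-SVP. Partner B has the HOMO of partner B at -7.3 eV at B3LYP-D3(BJ)/def2-SVP and the LUMO of partner B at 1.3 eV at B3LYP-D3(BJ)/def2-SVP. Which pairing of a filled with an empty orbital lies closer? Here, the gap from the HOMO of partner A to the LUMO of partner B at B3LYP-D3(BJ)/def2-SVP, 8.5 eV, is larger than the gap from the HOMO of partner B to the LUMO of partner A at B3LYP-D3(BJ)/def2-SVP, 4.8 eV.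

Now the drawn structures. Two bonds form, C3-C2 and C7-C6, and none breaks as drawn. C3 bears the trifluoromethyl group and is bonded to the carbonyl carbon of the ring, while C7 is bonded to the ring oxygen. C2 carries a hydrogen and C6 the methyl group. In the same step C9-C8 rises to a double bond, C2-C6 drops from a triple to a double bond, and C3-C9 and C8-C7 drop to single bonds. Three questions are open. How evenly do the two new bonds develop? Where between reactant and product does the saddle point stand? Which partner gives up charge on the way there?

The optimised transition state, with a single imaginary frequency of 497i cm-1, has C3-C2 at 2.26 Å and C7-C6 at 2.18 Å at the transition state. Bond orders are Wiberg bond orders in the IAO basis and charges are IAO charges, at B3LYP-D3(BJ)/def2-SVP. In these terms, C3-C2 has covered 33% of the way to its product bond order at the transition state, and C7-C6 has covered 36% of the way to its product bond order. At the transition state, C7-C6 and C3-C2 are about equally far along. The saddle point is early, and along the path the bonds change in one stage. As for the flow of charge, partner B has given up 0.05 e of charge at the transition state, and partner A has taken up 0.05 e of charge at the transition state.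

What does it cost to bend each partner into shape? The electronic distortion energy of partner B at B3LYP-D3(BJ)/def2-SVP in the gas phase, 13.9 kcal/mol, is smaller than that of partner A, 21.6 kcal/mol. Set against this cost is an electronic interaction energy of -16.1 kcal/mol between the two distorted partners at the transition state at B3LYP-D3(BJ)/def2-SVP in the gas phase. How high is the climb overall? The calculation gives a barrier of 24.6 kcal/mol at ωB97M-V/def2-TZVP//B3LYP-D3(BJ)/def2-SVP in the gas phase, in electronic energy with zero-point energy, above the separated molecules. The step ends with a reaction energy of -35.2 kcal/mol at ωB97M-V/def2-TZVP//B3LYP-D3(BJ)/def2-SVP in the gas phase, in electronic energy with zero-point energy, between the separate, relaxed molecules of the two sides.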